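Read from the drawing, the reacting atoms of `Clc1cccc(CC[S@@H+:7][SiH2-:6])c1>>Clc1cccc(CC[S:7][SiH3:6])c1` are S7, Si6 and H7, and all three stand at the end of a two-carbon chain. As drawn, from left to right, this step is a shift of a hydrogen from sulfur to silicon in the Lewis adduct of a silylene with a single thiol molecule, the second half of the insertion into the S-H bond, computed in the gas phase.

S7 carries a formal positive charge and three bonds in the reactant: one to H7, one to Si6 and one to a methylene carbon of the chain. Si6 is bonded to S7 and to two hydrogens of its own, and it carries a formal negative charge. The reactant is neutral overall, with its two opposite formal charges on neighbouring atoms. The second methylene carbon of the chain is joined to a benzene ring, and a chlorine atom stands on that ring meta to the chain. Neither the ring nor the chlorine atom is bonded to a reacting atom. H7 is bonded to S7 alone, and Si6, the atom that receives it, is the direct neighbour of S7. S7-H7 breaks and Si6-H7 forms in the same step. New in the product is the Si6-H7 bond: Si6 now bears three hydrogens, S7 bears the chain and Si6, and both formal charges are gone.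

The two barriers are taken from the reactant at its lowest located minimum; one level serves throughout, B3LYP-D3(BJ)/def2-SVP, for geometries and harmonic frequencies too; free energies are for an ideal gas at 1 atm, 298.15 K; in this class one molecule passes through the saddle point. Zero-point energy, thermal enthalpy and entropy all change on the way up; the first two changes, and minus the temperature times the third, make the electronic barrier a free energy of activation. This step's barrier: 15.6 kcal/mol in electronic energy, 14.0 kcal/mol in free energy; the correction is -1.6 kcal/mol. The median of the corrections over 141 counted steps of this class is -2.2 kcal/mol; between -2.8 kcal/mol and -1.7 kcal/mol lie four of five; the step told here lies over that range. With 2.2 kcal/mol taken off, the electronic barrier met the barrier in free energy within 0.6 kcal/mol in at least four of five counted steps; the same serves for a further step of the class. Applied here the rule yields 13.4 kcal/mol, the calculation 14.0 kcal/mol; that leaves 0.6 kcal/mol, which is inside the margin; the margin is the greater distance from the median to an end of the range, so a step past the end nearer the median may still fall inside it.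

How often such an estimate holds was counted on some computed cases of the class; for further cases it may hold less often.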